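On seeing the structures, the forecaster thought of a dipole meeting an alkene, with a five-membered ring as the outcome. The forecaster reasoned that the barrier should come from the cost of bending the azide and from what the alkene gives up on reacting.

Which molecule is which? In the calculation's naming, partner A is `C[N:4]=[N+:5]=[N-:1]`, which bears N1, N4 and N5, and partner B is `[CH2:8]=[C:3](OC(C)=O)C(=O)OC`, which bears C3 and C8. As drawn, N4 carries the methyl group and N1 is the free end of the chain of three nitrogen atoms. C3 carries both the ester group and the acetoxy group, and C8 is a plain methylene end. The whole step is `C[N:4]=[N+:5]=[N-:1].COC(=O)[C:3](OC(C)=O)=[CH2:8]>>COC(=O)[C@@:3]1(OC(C)=O)[N:1]=[N:5][N:4](C)[CH2:8]1`.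

How should the two new bonds look at the saddle point? The forecaster reasoned that the substituted carbon would be a poor place for the terminal nitrogen to attach. It expected the bond to that carbon to be the long one, and it expected the bond to the open methylene end to be the short one.

How high should the climb be? The forecaster argued that making a quaternary carbon against the electronic bias of the partners should cost something extra over a plain azide addition, though it was probably mistaken about that bias, which should favour joining the azide's nucleophilic N4 to C8, the carbon β to the ester. With one short and one long contact, the forecaster pictured a central transition state.

Now the geometry of the saddle point, in which the methyl ester's carbonyl group is s-cis to the reacting C3-C8 double bond. The optimised structure has N4-C8 measuring 2.01 Å at the transition state. The forecast of 2.12 Å for N4-C8 is 0.11 Å longer than the calculated value and counts as a hit.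

The other contact comes next. Here the same structure shows N1-C3 measuring 2.29 Å. On this distance, the forecast of 2.38 Å for N1-C3 is 0.09 Å longer than the calculated value and counts as a hit.

What do the partners pay to reach that shape? For the energies, the level is ωB97M-V/def2-TZVP//B3LYP-D3(BJ)/def2-SVP in the gas phase and the energies are given in electronic energy, unless something else is named; a barrier is counted from the separated molecules. Bending the azide takes 19.2 kcal/mol of electronic energy to distort partner A into its transition-state shape at B3LYP-D3(BJ)/def2-SVP in the gas phase. The alkene needs 10.3 kcal/mol of electronic energy to distort partner B into its transition-state shape at B3LYP-D3(BJ)/def2-SVP in the gas phase. Against these stands an electronic interaction energy of -19.2 kcal/mol between the two distorted partners at the transition state at B3LYP-D3(BJ)/def2-SVP in the gas phase.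

How high is the barrier itself? The answer depends on the functional and the basis set, and one of them gives a 17.9 kcal/mol barrier in electronic energy above the separated molecules at M06-2X/def2-TZVP//B3LYP-D3(BJ)/def2-SVP in the gas phase. The reference value is a 16.3 kcal/mol barrier in electronic energy above the separated molecules at ωB97M-V/def2-TZVP//B3LYP-D3(BJ)/def2-SVP in the gas phase. The blind forecast of 23.0 kcal/mol for the barrier in electronic energy above the separated molecules at ωB97M-V/def2-TZVP//B3LYP-D3(BJ)/def2-SVP in the gas phase lies 6.7 kcal/mol over the calculated value.

Where does the step end up in energy? The ring closure comes with a -31.4 kcal/mol reaction energy in electronic energy between the separate, relaxed molecules of the two sides at ωB97M-V/def2-TZVP//B3LYP-D3(BJ)/def2-SVP in the gas phase.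

How far have the bonds come at the saddle point? A convention is needed for this: charges are IAO charges and bond orders are Wiberg bond orders in the IAO basis, at B3LYP-D3(BJ)/def2-SVP. By that count, N4-C8 has made 43% of its change in bond order at the transition state, and N1-C3 has made 28% of its change in bond order. For the pair, the two forming bonds have made 35% of their change in bond order on average. As to the place of the saddle point along the path, the blind forecast that the transition state would be central does not hold: the transition state is early.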